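The problem: the methoxy oxygen changes its carbon in `C[O:3][C:2](C)(N)[C:9](N)=[CH2:7]>>C[O:3][CH2:7]/[C:9](N)=[C:2](\C)N`. How high is the barrier above the reactant, and which of the two carbon-oxygen bonds is further along at the transition state?

The energies are electronic energies at B3LYP-D3/TZVP in the gas phase, each side as the set optimised it: the energies and the saddle point come from the RGD1 data set, which assigned the saddle point to this reaction with a trained classifier and reports no path followed from it at a DFT level. Ours are the bond orders (Wiberg, IAO basis) and the IAO charges, at B3LYP-D3(BJ)/def2-SVP on the set's geometries.

Which bonds change? In the reactant O3 is bonded to C2, a carbon that also bears a methyl group and an amino group. Its neighbour C9 bears a second amino group and a double bond to the methylene carbon C7. In the product O3 sits on C7. So C2-O3 breaks and C7-O3 forms. C7-C9 drops to a single bond, and C9-C2 rises to a double bond.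

What kind of transition state is this? The reacting atoms O3, C2, C9 and C7 form a ring of four atoms.

What would one expect from the structures alone? The forecaster reasoned that positive charge on C2 would be spread onto its amino nitrogen, and that the amino group on C9 would make C7 able to bind the departing oxygen, though this second premise is probably mistaken, as that group makes C7 nucleophilic rather than electrophilic. It pictured a methoxide-like oxygen bridging the two carbons through two long partial bonds. The forecaster expected the breaking bond to be the shorter of the two, since it judged C2 the better stabilised cationic centre. The forecaster thought that the donor groups would pull the barrier down, and that the four-centred arrangement and the charge separation would push it up.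

How long are the partial bonds? The calculation gives lengths of 2.30 Å for C7-O3 and 2.47 Å for C2-O3 at the transition state. On the forming bond: the forecast of 2.20 Å for C7-O3 is 0.10 Å shorter than the calculated value and counts as a hit. On the breaking bond: the forecast of 2.05 Å for C2-O3 is 0.42 Å shorter than the calculated value. The guess that the breaking bond would be the shorter of the two did not hold.

How far has each bond come? In terms of bond order, C2-O3 stands at 78% of its change in bond order, and C7-O3 stands at 31% of its change in bond order.

How polar is the saddle point? The calculation gives O3 with a charge of -0.65 e and C2 with a charge of 0.24 e.

How high is the barrier? The calculation gives a barrier of 54.1 kcal/mol above the reactant. On this height: the blind forecast of 32.0 kcal/mol for the barrier lies 22.1 kcal/mol under the calculated value.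

What do the two sides give? The calculation gives a 2.5 kcal/mol reaction energy. For the way back it gives a 51.6 kcal/mol reverse barrier above the product.

Answer: a barrier of 54.1 kcal/mol above the reactant at B3LYP-D3/TZVP; C2-O3 further along than C7-O3 at the transition state.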